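How does the barrier of this ring closure change when the difluoromethyl group on the alkyne is swapped for a 3-pyridyl ring?

Let us begin with the drawings. Both members start from `COC(=O)C[C:9]#[N+:8][S-:7]`, in which C9 carries the methylene group of the ester and N8 links C9 to S7. The alkyne partner is `[CH:1]#[C:4]C(F)F` in the difluoromethyl member and `[CH:1]#[C:4]c1cccnc1` in the 3-pyridyl member. C1 bears only hydrogen, and C4 bears the group that varies. C9-C1 forms and S7-C4 forms. The varied group sits directly on C4, an atom that gains a bond.

The forecaster reasoned that both groups would make the alkyne a better partner by a comparable amount. It reasoned that the 3-pyridyl ring could spread the character developing at C4 over its own ring, whereas the difluoromethyl group would act by induction alone. The forecaster concluded that the 3-pyridyl member should have the lower barrier by a definite gap.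

Now to the calculation, where energies are given in electronic energy at ωB97M-V/def2-TZVP//B3LYP-D3(BJ)/def2-SVP in the gas phase, unless something else is named, and a barrier is counted from the separated molecules. The blind forecast that the 3-pyridyl member would have the lower barrier does not hold: the barrier in electronic energy above the separated molecules at ωB97M-V/def2-TZVP//B3LYP-D3(BJ)/def2-SVP in the gas phase for the 3-pyridyl member, 10.2 kcal/mol, is higher than that for the difluoromethyl member, 7.3 kcal/mol. As for the size, the blind forecast of 1.5 kcal/mol for the gap by which the 3-pyridyl member would lie below the other, both barriers taken in electronic energy above the separated molecules at ωB97M-V/def2-TZVP//B3LYP-D3(BJ)/def2-SVP in the gas phase, came out 4.4 kcal/mol too large. In one figure, the barrier in electronic energy above the separated molecules at ωB97M-V/def2-TZVP//B3LYP-D3(BJ)/def2-SVP in the gas phase of the difluoromethyl member lies 2.9 kcal/mol below that of the 3-pyridyl member.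

Now the transition states, and the atom that carries the group: C4. S7-C4 is the bond that forms there. In the optimised structures, S7-C4 at the transition state of the 3-pyridyl member, 2.99 Å, is longer than that bond at the transition state of the difluoromethyl member, 2.80 Å. Then C9-C1, at the end of the alkyne that bears only hydrogen. At that end, C9-C1 at the transition state of the difluoromethyl member, 2.31 Å, is longer than that bond at the transition state of the 3-pyridyl member, 2.23 Å.

How far along are the two new bonds? Bond orders are Wiberg bond orders in the IAO basis, at B3LYP-D3(BJ)/def2-SVP. Here the calculation finds that the mean share of their change in bond order that the two forming bonds have made at the transition state of the 3-pyridyl member, 17%, and that at the transition state of the difluoromethyl member, 17%, are about the same, and the transition state is early in both members. How evenly do the two bonds change? By the calculation, the synchronicity at the transition state of the 3-pyridyl member, 0.79, is smaller than that at the transition state of the difluoromethyl member, 0.95, and C9-C1 and S7-C4 are about equally far along at the transition state of the difluoromethyl member.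

The step ends at `COC(=O)Cc1cc(C(F)F)sn1` and `COC(=O)Cc1cc(-c2cccnc2)sn1`. Over the whole step, the reaction energy in electronic energy between the separate, relaxed molecules of the two sides at ωB97M-V/def2-TZVP//B3LYP-D3(BJ)/def2-SVP in the gas phase for the difluoromethyl member, -92.3 kcal/mol, is lower than that for the 3-pyridyl member, -89.1 kcal/mol. The geometries have a level of their own, and there the barrier in electronic energy above the separated molecules at B3LYP-D3(BJ)/def2-SVP in the gas phase for the difluoromethyl member, 2.5 kcal/mol, is lower than that for the 3-pyridyl member, 4.1 kcal/mol.

Does the C9-C1 distance at the transition state go along with the barrier here?

In this pair the lower barrier in electronic energy above the separated molecules at ωB97M-V/def2-TZVP//B3LYP-D3(BJ)/def2-SVP in the gas phase goes with the longer C9-C1 distance at the transition state.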